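The reaction `CO[C:3](C)=[C:4]=O.FC(F)[CH:6]=[O:9]>>CO[C@@:3]1(C)[C:4](=O)[O:9][C@@H:6]1C(F)F` asks for two new bonds, C3-C6 and C4-O9. C3-C4 drops to a single bond, and C6-O9 drops to a single bond. Nothing leaves: every atom of the two reactants stands in the product, and no atom bears a formal charge on either side of the arrow. The first reactant is a ketene. C3 carries a methoxy group and a methyl group and is doubly bonded to C4, and C4 is doubly bonded in turn to a terminal oxygen. That oxygen stands outside the list of changing bonds: it is the carbonyl oxygen of the product as well. The second reactant is difluoroacetaldehyde, in which C6 carries one hydrogen and a difluoromethyl group and is doubly bonded to O9. Each new bond joins an atom of the ketene to an atom of the aldehyde: C3 gains C6 as a neighbour, and C4 gains O9. The path through the product runs C3, C4, O9, C6 and back to C3, so a ring closes. That ring has four members, three carbons and one oxygen, and the product is a four-membered lactone. Neighbour counts tell the same change atom by atom. C3 has three neighbours in the ketene and four in the product: the methoxy oxygen, the methyl carbon, C4 and C6. C6 has three neighbours in the aldehyde and four in the product: hydrogen, the difluoromethyl carbon, O9 and C3. C4 goes from two neighbours to three, and O9 from one to two. C3 and C6 are stereocentres in the product, and the drawn structure specifies the configuration of each.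

Each number in a solvent rests on single points at the gas-phase geometries, in electronic energy at B3LYP-D3(BJ)/def2-SVP, and is set against the gas phase; the barrier is counted from the complex of the two partners; up to 0.5 kcal/mol counts as about the same. The calculation finds a barrier of 18.1 kcal/mol in the gas phase. In acetonitrile the conductor-like model lowers the barrier by 0.8 kcal/mol and SMD lowers it by 0.7 kcal/mol. In toluene the conductor-like model lowers the barrier by 0.5 kcal/mol and SMD lowers it by 0.1 kcal/mol: both count as about the same as in the gas phase. Between the two solvents in the conductor-like model the barrier differs by 0.3 kcal/mol, which counts as about the same. The charges are IAO charges. The labelled atoms are the ketene carbons C3 and C4, the aldehyde carbon C6 and the aldehyde oxygen O9; C3-C6 and C4-O9 form at them, C3-C4 drops to a single bond, and C6-O9 drops to a single bond. The labelled atoms bear 0.16 e more charge, whatever its sign, at the transition state than at the reactant end of the path. Take the 2,962 steps computed alike whose labelled atoms bear over 0.10 e more charge, signs aside, at the transition state: in every 100 of them acetonitrile in the conductor-like model lowers the barrier in 71, leaves it about the same in 20 and raises it in 9; this step is among the 71 with the lower barrier; in SMD acetonitrile lowers this step's barrier.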